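`Fc1cc(F)cc([C:11]2=[CH:3][CH2:4][CH:1]=[CH:9][CH2:10]2)c1>>Fc1cc(F)cc(-[c:11]2[cH:3][cH:4][cH:1][cH:9][cH:10]2)c1.[H][H]`

`F[C:11]1=[CH:3][CH2:4][CH:1]=[CH:9][CH2:10]1>>F[c:11]1[cH:3][cH:4][cH:1][cH:9][cH:10]1.[H][H]`

Each of the two reactions drawn here, read from left to right, is a loss of dihydrogen from a cyclohexa-1,4-diene to an arene.

Both the 3,5-difluorophenyl member and the fluoro member start from a six-membered carbon ring with two ring double bonds, separated on each side by a ring methylene. Going round the ring, the atoms run C11, C3, C4, C1, C9, C10. C3-C11 and C9-C1 are the drawn double bonds. C4 and C10 are the methylene carbons and stand opposite each other across the ring, with H4 on C4 and H10 on C10. In both reactions H4-H10 forms, and H4-C4 and C10-H10 break. C4-C3, C4-C1, C11-C10 and C10-C9 gain double-bond character as the ring becomes an arene. The one group that differs sits on C11. In the 3,5-difluorophenyl member it is a phenyl ring with a fluorine at each meta position, attached through a carbon-carbon bond; in the fluoro member it is a fluorine atom. C11 carries neither of the departing hydrogens: it stands next to C10, and C3 separates it from C4. The 3,5-difluorophenyl member gives a biphenyl with both fluorines on one ring, the fluoro member gives fluorobenzene, and each gives dihydrogen.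

Both kinds of energy rest on the geometries computed at B3LYP-D3(BJ)/def2-SVP, and the harmonic frequencies are computed there too; which barrier is the lower is said only for gaps over 1.0 kcal/mol; the barriers are given at B3LYP-D3(BJ)/def2-SVP, in the gas phase, all of them; for either member a barrier is the height above the reactant at its lowest located minimum; the zero-point-corrected energy is the electronic energy plus the zero-point energy of the harmonic vibrations.

The barriers in electronic energy are 46.3 kcal/mol for the 3,5-difluorophenyl member and 50.2 kcal/mol for the fluoro member: the two lie 3.9 kcal/mol apart, and the 3,5-difluorophenyl member has the lower barrier.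

In the zero-point-corrected energy, the 3,5-difluorophenyl member has a barrier of 41.7 kcal/mol and the fluoro member one of 45.5 kcal/mol: the two lie 3.8 kcal/mol apart, and the 3,5-difluorophenyl member has the lower barrier.

Between electronic energy and the zero-point-corrected energy the two barriers move by -4.6 kcal/mol (the 3,5-difluorophenyl member) and -4.7 kcal/mol (the fluoro member); the gap between the two, counted as the fluoro member's barrier less the 3,5-difluorophenyl member's, changes from +3.9 kcal/mol to +3.8 kcal/mol, by 0.1 kcal/mol.

Across 107 counted pairs of 71 reactions in this class, the same change of the kind of energy moves a barrier by 4.7 kcal/mol in the median and a pair's gap by 0.1 kcal/mol, sizes without sign; eight of ten gaps move by 0.2 kcal/mol or less; the order that is called in electronic energy, in 45 pairs, stands in the zero-point-corrected energy in 44, is turned round in none and is too close to call in 1; the count takes in this pair too.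

Turning to a further pair of the class, carry the gap over from electronic energy to the zero-point-corrected energy unchanged and allow 0.2 kcal/mol, which covers eight cases of ten; the barriers themselves move at least twice as far: 4.7 kcal/mol in the median against 0.1 kcal/mol; none of these numbers says how accurate the harmonic treatment is.

Worked on this pair: a move of 0.1 kcal/mol, within the allowance of 0.2 kcal/mol; the pair's order holds: the 3,5-difluorophenyl member has the lower barrier in electronic energy and in the zero-point-corrected energy.

How often such an estimate holds was counted on some computed cases of the class; for further cases it may hold less often.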